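Look first at what the forecaster had on its desk: the structures, the bonds that change, the level and the medium, and none of the calculated numbers. You get the same view now: `CC(=O)c1ccc(/[C:4]([CH:1]=[O:3])=[C:5](\C)[CH3:6])cc1>>CC(=O)c1ccc(/[C:4](=[CH:1]/[OH:3])[C:5](C)=[CH2:6])cc1`.

The step drawn here, read from left to right, is a [1,5] sigmatropic shift of hydrogen from a methyl group, cis to the carbonyl group, to the oxygen of an enone or enal, giving a dienol.

What can you read off the drawing? C4 carries the aryl ring with its acetyl group and also C1, the aldehyde carbon with O3. C4 is double-bonded to C5, and C5 bears two methyl groups, one of them C6. H6 sits on C6 on the left and on O3 on the right. So the H6-C6 bond breaks and the H6-O3 bond forms. Along the chain, C6-C5 rises to a double bond, C5-C4 drops to a single bond, C4-C1 rises to a double bond and C1-O3 drops to a single bond.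

How hard should that be? The forecaster reasoned that a strong methyl carbon-hydrogen bond must break here. It reasoned that the hydrogen would travel a bent path. It guessed a barrier from those two points.

And the shape of the saddle point? The forecaster judged the dienol to lie above the enal. It concluded that the transition state would be late. The carbon-hydrogen bond should then be stretched and the oxygen-hydrogen bond already short. It expected the hydrogen to stand somewhat nearer the oxygen than the midpoint because the new bond would be shorter at equilibrium.

Now the calculation. How high is the climb? For what comes next, the level is ωB97M-V/def2-TZVP//B3LYP-D3(BJ)/def2-SVP in the gas phase, the energies are given in electronic energy and a barrier is counted from the reactant at its lowest located minimum, unless something else is named. In the calculation, with the saddle point and the minima on both sides kept as optimised at B3LYP-D3(BJ)/def2-SVP, the barrier in electronic energy above the reactant at its lowest located minimum in the gas phase comes to 25.2 kcal/mol at B3LYP-D3(BJ)/def2-SVP, 23.5 kcal/mol at PBE0-D3(BJ)/def2-SVP, 27.5 kcal/mol at ωB97X-D/def2-SVP, 28.4 kcal/mol at ωB97X-D/def2-TZVP and 28.5 kcal/mol at ωB97M-V/def2-TZVP. The blind forecast of 38.0 kcal/mol for the barrier in electronic energy above the reactant at its lowest located minimum at ωB97M-V/def2-TZVP//B3LYP-D3(BJ)/def2-SVP in the gas phase proved 9.5 kcal/mol too high. The step as a whole carries a reaction energy of 6.6 kcal/mol at ωB97M-V/def2-TZVP//B3LYP-D3(BJ)/def2-SVP in the gas phase, in electronic energy, between the reactant and the product, each at its lowest located minimum.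

Turn to the geometry of the saddle point, which has a single imaginary frequency of 1734i cm-1. On the bond that breaks, the path opens with an H6-C6 distance of 1.10 Å at the reactant end of the path, and the saddle point has an H6-C6 distance of 1.39 Å at the transition state. For this bond, the forecast of 1.40 Å for H6-C6 proved 0.01 Å too long, which counts as a hit. The bond that forms stands at an H6-O3 distance of 1.25 Å. The forecast of 1.22 Å for H6-O3 proved 0.03 Å too short, which counts as a hit. The path closes with an H6-O3 distance of 0.97 Å at the product end of the path. Of the stretching of the two forming and breaking bonds in the imaginary mode, H6-O3 makes up 54%. Along the path the bonds change in one stage.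

What do the electrons do? The bond orders are of Wiberg's kind, in the IAO basis and the charges are IAO charges, at B3LYP-D3(BJ)/def2-SVP. The path opens with H6 with a charge of 0.16 e at the reactant end of the path, and the saddle point holds H6 with a charge of 0.27 e at the transition state. For the carbon it leaves, the path opens with C6 with a charge of -0.39 e at the reactant end of the path, and the saddle point holds C6 with a charge of -0.45 e at the transition state. For the oxygen, the path opens with O3 with a charge of -0.40 e at the reactant end of the path, and the saddle point holds O3 with a charge of -0.41 e at the transition state.

Now the bonds themselves. The saddle point has a bond order of 0.43 for H6-C6 and a bond order of 0.42 for H6-O3. Along the chain it shows a bond order of 1.38 for C6-C5, a bond order of 1.30 for C5-C4 and a bond order of 1.36 for C4-C1. The carbonyl end stands at a bond order of 1.45 for C1-O3.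

How far have the two bonds to hydrogen come? H6-C6 has made 55% of its change in bond order, and H6-O3 has made 50% of its change in bond order. H6-C6 and H6-O3 are about equally far along at the transition state. The two forming and breaking bonds have made 53% of their change in bond order on average at the transition state.

So where on the path does the saddle point sit? The blind forecast that the transition state would be late does not hold: the saddle point is central.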